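`C[Si](C)(C)C[N+:5]([CH-:2][C:3](C)=[CH2:4])=[CH2:7]>>C[Si](C)(C)C[N:5]1[CH:2]=[C:3](C)[CH2:4][CH2:7]1`

`COc1ccc([N+:5]([CH-:2][C:3](C)=[CH2:4])=[CH2:7])cc1>>COc1ccc([N:5]2[CH:2]=[C:3](C)[CH2:4][CH2:7]2)cc1`

The two reactions shown share their class: either one, taken from left to right as drawn, is a 1,5-electrocyclisation of a C-vinyl azomethine ylide.

The single change between the two structures is the group on N5: a (trimethylsilyl)methyl group in the (trimethylsilyl)methyl member, a 4-methoxyphenyl group in the 4-methoxyphenyl member. The left-hand side of each reaction is an open chain with two formal charges. N5 is positive and carries a double bond to the methylene carbon C7; C2, bonded to N5, is negative; C3, bonded to C2, carries a double bond to the terminal carbon C4. The right-hand side is a neutral molecule with a five-membered ring of one nitrogen atom and four carbon atoms. In both reactions C7-C4 forms, and this new bond closes the ring. N5-C7 drops to a single bond, C3-C4 drops to a single bond, and C2-C3 rises to a double bond. The formal charges on N5 and C2 are gone. The changed group stands on N5 on both sides, directly on an atom whose bonds change. In the (trimethylsilyl)methyl member N5 is bonded to the group's methylene carbon, which carries the silicon atom. In the 4-methoxyphenyl member N5 is bonded to a carbon of the benzene ring, and the methoxy group stands para to that carbon.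

At neither level is a structure relaxed again: reactants and products stand as optimised at B3LYP-D3(BJ)/def2-SVP; lower means further towards the negative; at 1.0 kcal/mol or less apart, two reaction energies are too close to call; only the level changes; the reaction energies stay electronic and in the gas phase; right-hand side less left-hand side, taken between the reactant and the product, each at its lowest located minimum: that is either member's reaction energy.

Taken at M06-2X/def2-TZVP, the reaction energy is -37.6 kcal/mol in the (trimethylsilyl)methyl member's case and -44.9 kcal/mol in the 4-methoxyphenyl member's, so that the 4-methoxyphenyl member lies 7.3 kcal/mol lower.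

At ωB97M-V/def2-TZVP the (trimethylsilyl)methyl member shows a reaction energy of -41.4 kcal/mol, the 4-methoxyphenyl member one of -47.0 kcal/mol; the difference comes to 5.6 kcal/mol, and the lower value belongs to the 4-methoxyphenyl member.

Subtracting the (trimethylsilyl)methyl member's reaction energy from the 4-methoxyphenyl member's gives the energy of a formal exchange: the 4-methoxyphenyl member's reaction forwards, the (trimethylsilyl)methyl member's backwards.

The step from M06-2X/def2-TZVP to ωB97M-V/def2-TZVP changes the reaction energy of the (trimethylsilyl)methyl member by -3.8 kcal/mol and that of the 4-methoxyphenyl member by -2.1 kcal/mol; with its sign, the difference is -7.3 kcal/mol before and -5.6 kcal/mol after the change, 1.7 kcal/mol apart.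

In this class, where 122 pairs of 78 reactions are counted, 0.3 kcal/mol is the median size of a difference's change, 3.7 kcal/mol that of a reaction energy's shift; in eight pairs out of ten the change is 0.6 kcal/mol or less; ranking is possible at M06-2X/def2-TZVP for 101 pairs: at ωB97M-V/def2-TZVP the ranking comes out the same in 95, opposite in none, too close to call in 6; this pair is part of that count.

For a pair of the class that was not counted, take the difference as it stands at M06-2X/def2-TZVP and use that value at ωB97M-V/def2-TZVP: eight pairs out of ten stay within 0.6 kcal/mol; the ranking is kept in 95 of 101 ranked pairs; one reaction energy alone shifts by 3.7 kcal/mol in the median, at least double the 0.3 kcal/mol of a difference; the accuracy of either level is not what these counts test.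

Held against that rule, this pair's difference changes by 1.7 kcal/mol, outside the rule's 0.6 kcal/mol; the ranking is the same both times: the 4-methoxyphenyl member lies lower at M06-2X/def2-TZVP and at ωB97M-V/def2-TZVP.

How often such an estimate holds was counted on some computed cases of the class; for further cases it may hold less often.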